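`Br[C:4]#[N+:1][O-:6].CC(=O)C1=CC(=O)[CH:9]=[CH:2]C1=O`

C4-C9 and O6-C2 are the two bonds to be made in `Br[C:4]#[N+:1][O-:6].CC(=O)C1=CC(=O)[CH:9]=[CH:2]C1=O>>CC(=O)C1=CC(=O)[C@@H:9]2[C:4](Br)=[N:1][O:6][C@@H:2]2C1=O`. As drawn, from left to right, this step is a 1,3-dipolar cycloaddition of a nitrile oxide to an alkene.

The nitrile oxide is `Br[C:4]#[N+:1][O-:6]`, an unbranched chain of atoms: bromine on C4, C4 joined to N1 by a triple bond, and N1 joined to O6 by a single bond. The formal charges are plus on N1 and minus on O6. Bromine is the one substituent at the carbon end of the chain.

The alkene is `CC(=O)C1=CC(=O)[CH:9]=[CH:2]C1=O`, a benzoquinone with an acetyl group on the ring. Its six-membered ring holds two ring carbonyl groups and two carbon-carbon double bonds, and the double bond that reacts is C9-C2. Each of C9 and C2 carries one hydrogen and one ring carbonyl carbon. The two ends differ in what lies beyond that carbonyl carbon: the one on C2 is bonded to the ring carbon bearing the acetyl group, and the one on C9 to a ring carbon bearing hydrogen. C4 goes to C9 and O6 goes to C2.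

Of the bonds as drawn, none breaks. C4-N1, triple in the nitrile oxide, is drawn double in the product, and C9-C2 drops to a single bond. O6-N1 is drawn single on both sides.

The product, `CC(=O)C1=CC(=O)[C@@H:9]2[C:4](Br)=[N:1][O:6][C@@H:2]2C1=O`, carries a new ring of five atoms, C4, N1, O6, C2 and C9, fused to the six-membered ring along C9-C2. C4 now bears bromine, N1 and C9. N1 and O6 carry no formal charge. C9 and C2 each keep their hydrogen and are drawn as stereocentres. The acetyl group, both ring carbonyl groups and the remaining ring double bond stand as in the quinone.

Barriers from the complex of the two partners, in electronic energy, in the gas phase, on geometries optimised at B3LYP-D3(BJ)/def2-SVP. Counted from the separated molecules this step's barrier at B3LYP-D3(BJ)/def2-SVP is 1.6 kcal/mol: the two first bind to a complex 9.6 kcal/mol below them, and it is from that complex that the climb to the saddle point starts; so the barriers here count from it. Keep basis-set superposition in mind: with a double-zeta basis, partners that sit close use each other's basis functions, so the complex and the saddle point both come out a few kcal/mol too low relative to the separated molecules. Between B3LYP-D3(BJ)/def2-SVP and B3LYP-D3(BJ)/def2-TZVP this step's barrier moves by +0.2 kcal/mol: from 11.2 kcal/mol to 11.4 kcal/mol. In its class, 1,474 steps computed alike, the same change comes to +0.7 kcal/mol in the median and to between +0.1 kcal/mol and +1.2 kcal/mol in eight of ten: this step lies inside that span. Add the class's median to a barrier at B3LYP-D3(BJ)/def2-SVP: in eight of ten or more of these steps the sum lay within 0.6 kcal/mol of the barrier at B3LYP-D3(BJ)/def2-TZVP; on a next step of the class allow for as much. This step's own sum, 11.9 kcal/mol, misses its barrier at B3LYP-D3(BJ)/def2-TZVP by 0.5 kcal/mol: within the allowance; without the median added the miss is 0.2 kcal/mol; this step is one of the 1,474 steps counted.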